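In `Cl[C:5]([CH:9]=[CH2:6])=[CH2:1].c1ccc([C:2](c2ccccc2)=[S:4])cc1>>Cl[C:5]1=[CH:9][CH2:6][C:2](c2ccccc2)(c2ccccc2)[S:4][CH2:1]1`, the groups on and next to the reacting atoms can be read directly from the drawing. C1 and C6 are unsubstituted methylene ends. A chlorine atom sits on C5, the neighbour of C1, and C9, the neighbour of C6, carries a hydrogen. C2 bears two phenyl rings and is double-bonded to S4, which carries no substituent.

As drawn, from left to right, this step is a hetero-Diels-Alder reaction of a diene with a thiocarbonyl compound.

Partner A is `[CH2:6]=[CH:9][C:5](=[CH2:1])Cl`, which bears C1, C5, C6 and C9, and partner B is `[S:4]=[C:2](c1ccccc1)c1ccccc1`, which bears C2 and S4.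

Two bonds form, C6-C2 and C1-S4. C5-C1, C6-C9 and C2-S4 each drop to a single bond, and C9-C5 rises to a double bond. The product is a six-membered ring containing one sulfur atom. In that ring, S4 is attached to C1, and the chlorine-bearing C5 stands on the other side of C1. One new bond joins two carbons and the other joins carbon to sulfur, and both are drawn in the same step.

What are their lengths at the transition state? By bond order is meant the Wiberg bond order in the IAO basis, by charge the IAO charge, at B3LYP-D3(BJ)/def2-SVP. How far has each new bond come, and which has come further?

The saddle point, with a single imaginary frequency of 359i cm-1, has C6-C2 at 2.47 Å and C1-S4 at 2.27 Å at the transition state. The finished bonds come to a C6-C2 distance of 1.54 Å at the product end of the path and a C1-S4 distance of 1.82 Å. At the saddle point, the bond order of C1-S4 at the transition state, 0.50, is larger than that of C6-C2, 0.26, and C1-S4 is further along than C6-C2 at the transition state. Within the old frameworks, the optimised structure has a bond order of 1.37 for C2-S4 at the transition state and a bond order of 1.34 for C9-C5. On average the two forming bonds stand at 38% of their change in bond order, and this is an early transition state. Along the path the bonds change in one stage.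

Which partner gives electrons to the other? Energies now enter the discussion. What follows is electronic energy at ωB97M-V/def2-TZVP on geometries from B3LYP-D3(BJ)/def2-SVP in the gas phase, with each barrier counted from the separated molecules, wherever nothing else is named. For the two possible pairings of frontier orbitals, the gap from the HOMO of partner A to the LUMO of partner B at B3LYP-D3(BJ)/def2-SVP, 4.2 eV, is smaller than the gap from the HOMO of partner B to the LUMO of partner A at B3LYP-D3(BJ)/def2-SVP, 4.5 eV. For the sulfur atom, the path has -0.11 e on S4 at the reactant end of the path and 0.00 e on S4 at the transition state. For the carbon attached to it, the path has -0.04 e on C2 at the reactant end of the path and -0.09 e on C2 at the transition state.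

How high is the climb to this saddle point? The calculation gives a 16.3 kcal/mol barrier above the separated molecules, in electronic energy at ωB97M-V/def2-TZVP//B3LYP-D3(BJ)/def2-SVP in the gas phase.

And where does the step end? Its end point is a reaction energy that comes to -37.2 kcal/mol between the separate, relaxed molecules of the two sides, in electronic energy at ωB97M-V/def2-TZVP//B3LYP-D3(BJ)/def2-SVP in the gas phase.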